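Bonds to break outright in `F[C:9]([CH:3]=[CH2:6])=[CH2:5].O=C1C=CC(=O)[CH:4]=[C:2]1F>>O=C1C=CC(=O)[C@H:4]2[CH2:6][CH:3]=[C:9](F)[CH2:5][C@@:2]12F`: none; bonds to make: C6-C4 and C5-C2. The step drawn here, read from left to right, is a Diels-Alder reaction.

The diene, `F[C:9]([CH:3]=[CH2:6])=[CH2:5]`, is a chain of four carbons in the order C5, C9, C3, C6, with double bonds C9-C5 and C3-C6 and the single bond C3-C9 between them. Fluorine is on C9, an inner carbon of the chain. C3 carries one hydrogen, and C5 and C6 are the two methylene ends.

The other partner, `O=C1C=CC(=O)[CH:4]=[C:2]1F`, is a fluorinated para-benzoquinone: a six-membered ring with two carbonyl groups across from each other and two ring double bonds. The one that reacts is C4-C2. C2 carries fluorine, C4 carries hydrogen, and each of the two is bonded to a carbonyl carbon. The remaining ring double bond carries hydrogens alone and lies outside the reacting atoms.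

So the methylene end C6 bonds to C4, and the methylene end C5 bonds to the fluorine-bearing C2. C9-C5, C3-C6 and C4-C2 each drop to a single bond, and C3-C9 rises to a double bond.

The product, `O=C1C=CC(=O)[C@H:4]2[CH2:6][CH:3]=[C:9](F)[CH2:5][C@@:2]12F`, has a new six-membered ring, fused to the old ring along C4-C2. C2 now bears fluorine, C5, C4 and a carbonyl carbon, and the new ring double bond carries the fluorine of C9.

The transition state is endo, with the reacting atoms in a ring of six atoms.

The geometries come from B3LYP-D3(BJ)/def2-SVP; the barriers, electronic energies in the gas phase, count from the separated molecules. From B3LYP/def2-SVP to B3LYP-D3(BJ)/def2-SVP this step's barrier goes from 22.0 kcal/mol to 10.0 kcal/mol: by -12.0 kcal/mol. Its class, 3,831 steps computed alike, has a median of -10.5 kcal/mol for that change, with eight of ten from -12.3 kcal/mol to -9.0 kcal/mol: this step lies inside that span. Add the class's median to a barrier at B3LYP/def2-SVP: in eight of ten or more of these steps the sum lay within 1.8 kcal/mol of the barrier at B3LYP-D3(BJ)/def2-SVP; on a next step of the class allow for as much. For this step too the sum came within the allowance: 11.5 kcal/mol, 1.5 kcal/mol from its barrier at B3LYP-D3(BJ)/def2-SVP.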